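The ring in which the bonds change has five atoms, and the reaction as drawn names them: `C1C[N+:9]([O-:8])=[CH:3]C1.CCN(C)[C:7]#[N:1]>>CCN(C)[C:7]1=[N:1][C@H:3]2CCC[N:9]2[O:8]1`. On the left stands a cyclic nitrone: N9 carries a positive formal charge and is double-bonded to C3, and O8, attached to N9, carries the negative one. Its partner holds a cyano group, with C7 triple-bonded to N1, and C7 also bears a nitrogen with one methyl and one ethyl group. Across the five atoms, C3 meets N1 and O8 meets C7. C3-N1 forms and O8-C7 forms, so two bonds form. C3-N9 drops to a single bond. N1-C7, triple on the left, is double on the right, and the formal charges on N9 and O8 are gone.

The step drawn here, read from left to right, is a 1,3-dipolar cycloaddition of a nitrone to a cyano group.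

How high does this step climb from its starting molecules? And when a barrier is quoted, which figure is meant? One saddle point carries several figures, one for each kind of energy. Which way does each change of kind move the figure, and by how much?

To start, here the level is ωB97M-V/def2-TZVP//B3LYP-D3(BJ)/def2-SVP in the gas phase, energies are told in electronic energy and a barrier is measured from the separated molecules, save where something else is named. On this footing the step has a 7.3 kcal/mol barrier at ωB97M-V/def2-TZVP//B3LYP-D3(BJ)/def2-SVP in the gas phase, in electronic energy, above the separated molecules.

The first correction is zero-point energy. With it, the step has an 8.9 kcal/mol barrier at ωB97M-V/def2-TZVP//B3LYP-D3(BJ)/def2-SVP in the gas phase, in electronic energy with zero-point energy, above the separated molecules. For the shift itself, the barrier, counted from the separated molecules, rises by 1.6 kcal/mol when electronic energy with zero-point energy takes the place of electronic energy at B3LYP-D3(BJ)/def2-SVP in the gas phase.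

Enthalpy is the next kind of energy. Here the calculation places the step at an 8.3 kcal/mol barrier at ωB97M-V/def2-TZVP//B3LYP-D3(BJ)/def2-SVP in the gas phase, in enthalpy, above the separated molecules. The barrier, counted from the separated molecules, moves by 1.0 kcal/mol when enthalpy takes the place of electronic energy at B3LYP-D3(BJ)/def2-SVP in the gas phase: the two values count as about the same.

Free energy comes next, with every mode treated as harmonic. The step now has a 22.0 kcal/mol barrier at ωB97M-V/def2-TZVP//B3LYP-D3(BJ)/def2-SVP in the gas phase, in free energy (harmonic, 1 atm), above the separated molecules. For the shift, the barrier, counted from the separated molecules, rises by 14.7 kcal/mol when free energy (harmonic, 1 atm) takes the place of electronic energy at B3LYP-D3(BJ)/def2-SVP in the gas phase.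

What becomes of this figure when the low modes are handled differently? Their treatment after Grimme brings a 22.6 kcal/mol barrier at ωB97M-V/def2-TZVP//B3LYP-D3(BJ)/def2-SVP in the gas phase, in free energy (low modes after Grimme, 1 atm), above the separated molecules. The barrier, counted from the separated molecules, rises by 15.3 kcal/mol when free energy (low modes after Grimme, 1 atm) takes the place of electronic energy at B3LYP-D3(BJ)/def2-SVP in the gas phase.

The standard state is the reference condition to which a free energy is tied: for dissolved molecules, a fixed concentration of each species, and for a gas, a fixed pressure.

How does the figure respond to that choice? With harmonic modes, the step has a 20.1 kcal/mol barrier at ωB97M-V/def2-TZVP//B3LYP-D3(BJ)/def2-SVP in the gas phase, in free energy (harmonic, 1 M), above the separated molecules. The barrier, counted from the separated molecules, rises by 12.8 kcal/mol when free energy (harmonic, 1 M) takes the place of electronic energy at B3LYP-D3(BJ)/def2-SVP in the gas phase. With the low modes after Grimme, the step has a 20.7 kcal/mol barrier at ωB97M-V/def2-TZVP//B3LYP-D3(BJ)/def2-SVP in the gas phase, in free energy (low modes after Grimme, 1 M), above the separated molecules. The barrier, counted from the separated molecules, rises by 13.4 kcal/mol when free energy (low modes after Grimme, 1 M) takes the place of electronic energy at B3LYP-D3(BJ)/def2-SVP in the gas phase.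

Where does the step lead? The step ends with a reaction energy of -28.0 kcal/mol at ωB97M-V/def2-TZVP//B3LYP-D3(BJ)/def2-SVP in the gas phase, in electronic energy, between the minima at the two ends of the path. The calculation also gives a reaction energy of -23.2 kcal/mol at B3LYP-D3(BJ)/def2-SVP in the gas phase, in electronic energy, between the minima at the two ends of the path.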